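The forecaster would look at what stands on the two sides of the arrow and nothing else. The step as drawn is `Clc1ccccc1[N:6]=[N+:7]=[N-:8].CC(=O)[C:4]#[CH:2]>>CC(=O)[c:4]1[n:6](-c2ccccc2Cl)[n:7][n:8][cH:2]1`. The step drawn here, read from left to right, is a 1,3-dipolar cycloaddition of an azide to an alkyne. Partner A is `[N-:8]=[N+:7]=[N:6]c1ccccc1Cl`, which bears N6, N7 and N8, and partner B is `[CH:2]#[C:4]C(C)=O`, which bears C2 and C4. The azide chain of partner A runs N6, N7, N8, with N6 joined to a benzene ring that carries a chlorine next to the point of attachment. In partner B the triple bond joins C4 to C2; C4 bears the acetyl group and C2 bears a hydrogen. Two bonds form, N6-C4 and N8-C2. N7 forms no new bond and ends in the ring between N6 and N8. The product holds a five-membered ring of three nitrogens and two carbons. C2 keeps its hydrogen and C4 keeps its acetyl group in the product, and N6 keeps its aryl ring.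

The forecaster reasoned that the acetyl group would polarize the triple bond and make C2 the more electrophilic carbon. It mistook N8 for the more nucleophilic end of the azide, which is in fact the substituted nitrogen, N6. On that mistaken premise, the N8-C2 pairing should be the well-matched one and should be the shorter contact at the transition state. The forecaster judged the N6-C4 pairing to be disfavoured, and it expected that contact to be the longer one. The forecaster expected a barrier toward the upper part of the range it assigned to azide additions to alkynes without copper, counted from the complex of the two partners. The forecaster reasoned that long forming bonds would place the transition state roughly midway along the path, and it concluded that the transition state would be central.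

The optimised structure has N6-C4 measuring 2.24 Å at the transition state. The forecast of 2.35 Å for N6-C4 is 0.11 Å longer than the calculated value and counts as a hit. The opposite end of the azide chain shows N8-C2 measuring 2.04 Å. The forecast of 2.10 Å for N8-C2 is 0.06 Å longer than the calculated value and counts as a hit. For comparison with the finished ring, the calculation has N6-C4 measuring 1.37 Å at the product end of the path and N8-C2 measuring 1.35 Å. Along the path the bonds change in one stage.

The cost of reaching this structure comes next, and unless the sentence names something else, read every energy as electronic energy at ωB97M-V/def2-TZVP on geometries from B3LYP-D3(BJ)/def2-SVP in the gas phase and every barrier as measured from the complex of the two partners. In the split of the saddle point into its two distorted partners, the 18.4 kcal/mol of electronic energy to distort partner A, the 7.0 kcal/mol of electronic energy to distort partner B and the electronic interaction energy of -16.6 kcal/mol between them add up to the barrier of 8.8 kcal/mol in electronic energy above the separated molecules at B3LYP-D3(BJ)/def2-SVP in the gas phase. The calculation then gives a 20.4 kcal/mol barrier at ωB97M-V/def2-TZVP//B3LYP-D3(BJ)/def2-SVP in the gas phase, in electronic energy, above the complex of the two partners. The blind forecast of 25.5 kcal/mol for the barrier in electronic energy above the complex of the two partners at ωB97M-V/def2-TZVP//B3LYP-D3(BJ)/def2-SVP in the gas phase lies 5.1 kcal/mol over the calculated value.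

The look of the transition state is the remaining question, and bond orders are Wiberg bond orders in the IAO basis and charges are IAO charges, at B3LYP-D3(BJ)/def2-SVP. As for charge, partner A has given up 0.03 e of charge at the transition state, and partner B has taken up 0.03 e of charge at the transition state. The two forming bonds carry an N6-C4 bond order of 0.23 at the transition state and an N8-C2 bond order of 0.37. Within the azide and the alkyne, the same structure has an N7-N8 bond order of 2.09 and a C4-C2 bond order of 2.48. Scaled to the whole path, N6-C4 stands at 19% of its change in bond order, and N8-C2 stands at 27% of its change in bond order. The two forming bonds have made 23% of their change in bond order on average. The blind forecast that the transition state would be central does not hold: the transition state is early.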